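`C/[N:5]=[CH:7]/[CH:8]=[C:6](/c1cccnc1)[CH3:3]`

Let us start with what stands on the board. N5 carries a methyl group and is double-bonded to C7. C7 is joined to C8, C8 is double-bonded to C6, and C6 carries a pyridine ring and the methyl carbon C3. Here is the reaction as drawn: `C/[N:5]=[CH:7]/[CH:8]=[C:6](/c1cccnc1)[CH3:3]>>C[NH:5]/[CH:7]=[CH:8]\[C:6](c1cccnc1)=[CH2:3]`.

Read along the chain and we meet C3, C6, C8, C7 and N5, five atoms with C3 and N5 at its two ends. Now watch H3, which stands on C3 on the left and on N5 on the right. So the H3-C3 bond breaks and the H3-N5 bond forms. In the same step C3-C6 rises to a double bond, C6-C8 drops to a single bond, C8-C7 rises to a double bond and C7-N5 drops to a single bond. The pyridine ring and the methyl group on N5 look the same on both sides of the arrow.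

As drawn, from left to right, this step is a [1,5] sigmatropic shift of hydrogen from a methyl group, cis to the imine carbon and facing the lone pair of nitrogen, to the nitrogen of a 1-azadiene, giving a dienamine.

We optimise the saddle point and the minima on both sides at B3LYP-D3(BJ)/def2-SVP, and every other level is a single point on those structures. How high is the barrier for this hydrogen shift? What value does each level give, and how far apart do those values lie?

For what comes next, the level is B3LYP-D3(BJ)/def2-SVP in the gas phase, the energies are given in electronic energy and a barrier is counted from the reactant at its lowest located minimum, unless something else is named. At the level of the geometry, the calculation arrives at a barrier of 25.2 kcal/mol at B3LYP-D3(BJ)/def2-SVP in the gas phase, in electronic energy, above the reactant at its lowest located minimum. Next on the board we write a barrier of 26.1 kcal/mol at B3LYP/def2-SVP//B3LYP-D3(BJ)/def2-SVP in the gas phase, in electronic energy, above the reactant at its lowest located minimum. Beneath it stands a barrier of 29.3 kcal/mol at ωB97M-V/def2-TZVP//B3LYP-D3(BJ)/def2-SVP in the gas phase, in electronic energy, above the reactant at its lowest located minimum.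

Now the two ends of the path, the reactant `C/N=C/C=C(\C)c1cccnc1` and the product `C=C(/C=C\NC)c1cccnc1`. What separates these two minima? The geometry's own level yields a reaction energy of 3.1 kcal/mol at B3LYP-D3(BJ)/def2-SVP in the gas phase, in electronic energy, between the reactant and the product, each at its lowest located minimum. We put down a reaction energy of 5.0 kcal/mol at B3LYP/def2-SVP//B3LYP-D3(BJ)/def2-SVP in the gas phase, in electronic energy, between the reactant and the product, each at its lowest located minimum as the second value. The third value on the board is a reaction energy of 4.1 kcal/mol at ωB97M-V/def2-TZVP//B3LYP-D3(BJ)/def2-SVP in the gas phase, in electronic energy, between the reactant and the product, each at its lowest located minimum.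

Back to the barrier, then, and to how far each value lies from the one we started with. Take the dispersion term on its own: at B3LYP-D3(BJ)/def2-SVP, in electronic energy, the D3(BJ) dispersion term moves the barrier, counted from the reactant at its lowest located minimum, by 0.9 kcal/mol: the two values count as about the same. For the remaining level, from B3LYP-D3(BJ)/def2-SVP to ωB97M-V/def2-TZVP//B3LYP-D3(BJ)/def2-SVP the barrier, counted from the reactant at its lowest located minimum, rises by 4.1 kcal/mol; both barriers are in electronic energy in the gas phase.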